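Looking at `CCOc1ccc(-[n:1]2[n:2][n:3][c:9](C)[n:4]2)cc1>>CCOc1ccc([N-:1][N+:4]#[C:9]C)cc1.[N:2]#[N:3]`, the forecaster thought that the whole cost would lie in opening the five-membered ring. The step drawn here, read from left to right, is a loss of dinitrogen from a 2,5-disubstituted tetrazole to a nitrile imine.

Reading the drawing for myself: the ring runs N1, N2, N3, C9, N4 and back to N1. The para-ethoxyphenyl group sits on N1 and the methyl group sits on C9. Two ring bonds break, N1-N2 and C9-N3. N2 and N3 leave as dinitrogen, while N1, N4 and C9 stay joined as the nitrile imine. No bond forms between separate fragments.

Now the forecaster's line on the energy. It reasoned that the stabilisation of the ring would make the step expensive. The forecaster thought that the multiple-bond character building up in both products would pay back only part of that cost. The para-ethoxyphenyl group was expected to ease the developing negative charge on N1 through conjugation. The methyl group should also help the developing nitrilium-like carbon at C9. The forecaster concluded that these two groups would hold the barrier down a little, and it fixed on one figure from there.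

Then its line on the geometry. Both breaking bonds should be clearly stretched at the transition state. The forecaster expected C9-N3 to be the longer of the two there, because the carbon end would give up its ring bonding more readily. The forecaster reasoned that the ring's stabilisation would have to be largely lost before the new triple bonds could form. It also argued that the product side would be a high-energy dipole. The forecaster concluded that the transition state should be late.

On to the calculation, in the order I want to remember it: lengths, bond orders, energy. The intact ring has a C9-N3 distance of 1.36 Å at the reactant end of the path and an N1-N2 distance of 1.33 Å. The optimised structure has a C9-N3 distance of 1.78 Å at the transition state. The forecast of 2.05 Å for C9-N3 came out 0.27 Å too long. Its partner bond comes in with an N1-N2 distance of 2.19 Å. The forecast of 1.95 Å for N1-N2 came out 0.24 Å too short.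

Lengths alone leave the look of the saddle point open, so bond orders come next. Bond orders are Wiberg bond orders in the IAO basis and charges are IAO charges, at B3LYP-D3(BJ)/def2-SVP. The two ring bonds on their way out stand at a C9-N3 bond order of 0.54 at the transition state and an N1-N2 bond order of 0.31. Two of the bonds that stay show a C9-N4 bond order of 1.89 and an N2-N3 bond order of 2.51. How far has each breaking bond come? C9-N3 has covered 60% of the way to its product bond order, and N1-N2 has covered 77% of the way to its product bond order. The two breaking bonds have made 68% of their change in bond order on average. On the position of the saddle point, the blind forecast that the transition state would be late holds: the transition state is late. The path runs in one stage, with a synchronicity of 0.88 at the transition state. For the sequence, along the path C9-N3 lags behind N1-N2.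

Energy closes these notes. Unless something else is named, an energy here is an electronic energy at ωB97X-D/def2-TZVP on geometries from B3LYP-D3(BJ)/def2-SVP in the gas phase, and a barrier is counted from the minimum at the reactant end of the path. Between the two ends the calculation has a reaction energy of 22.7 kcal/mol in electronic energy between the minima at the two ends of the path at ωB97X-D/def2-TZVP//B3LYP-D3(BJ)/def2-SVP in the gas phase. For the climb itself there is a barrier in electronic energy above the minimum at the reactant end of the path at ωB97X-D/def2-TZVP//B3LYP-D3(BJ)/def2-SVP in the gas phase that comes to 47.9 kcal/mol. The blind forecast of 41.0 kcal/mol for the barrier in electronic energy above the minimum at the reactant end of the path at ωB97X-D/def2-TZVP//B3LYP-D3(BJ)/def2-SVP in the gas phase came out 6.9 kcal/mol too low.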